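`C1CCC(C[CH2:4][N+:7]#[C-:2])C1`

The forecaster pictured C4 passing from one end of the triple bond to the other. It pictured C4 bridging N7 and C2 at the saddle point, with C4-N7 partly broken and C4-C2 partly made.

As drawn, from left to right, this step is a rearrangement of an isocyanide to a nitrile.

What can be read off the drawings before anyone reasons further? In `[C-:2]#[N+:7][CH2:4]CC1CCCC1` C4 is a methylene carbon bound to N7, and N7 is triply bonded to the terminal C2. N7 carries a formal plus charge and C2 a formal minus charge. In `[N:7]#[C:2][CH2:4]CC1CCCC1` C4 is bound to C2, and C2 is triply bonded to N7, with neither atom charged. C4-C2 forms and C4-N7 breaks. The chain ends in a five-membered ring. None of that gives a height or a distance. Three things have to be known: how high the climb is, how long the two changing bonds are at the saddle point, and where along the way the saddle point stands.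

On the height, the forecaster reasoned that a saturated primary carbon would migrate with limited electronic stabilization at the bridged saddle point. The forecaster argued that C4 carried no aryl or heteroatom substituent to delocalize its developing positive character. The ring was thought to be too far removed to take part. It concluded that the barrier would be that of a plain primary alkyl group. On the distances, the forecaster expected C4-N7 to be stretched from its single-bond length and C4-C2 to be still long. It pictured C4 roughly equidistant from the two ends of the triple bond. The forecaster concluded that the two partial bonds would be of similar length and that the saddle point would be central.

What stands between reactant and product, one barrier or several? The path runs in one stage, and the saddle point carries a single imaginary frequency of 452i cm-1.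

What has to be fixed before a height means anything? Here barriers are counted from the reactant at its lowest located minimum; unless something else is named they are given in electronic energy, in the gas phase, at ωB97M-V/def2-TZVP//B3LYP-D3(BJ)/def2-SVP. How do the two ends of the step compare? The calculation places between them a reaction energy in electronic energy between the separate, relaxed molecules of the two sides at ωB97M-V/def2-TZVP//B3LYP-D3(BJ)/def2-SVP in the gas phase that comes to -20.5 kcal/mol. The climb itself comes out as a 37.6 kcal/mol barrier in electronic energy above the reactant at its lowest located minimum at ωB97M-V/def2-TZVP//B3LYP-D3(BJ)/def2-SVP in the gas phase. The blind forecast of 38.0 kcal/mol for the barrier in electronic energy above the reactant at its lowest located minimum at ωB97M-V/def2-TZVP//B3LYP-D3(BJ)/def2-SVP in the gas phase was 0.4 kcal/mol too high, which counts as a hit.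

Next come the distances, with the breaking bond taken on its own. The optimised path starts from C4-N7 at 1.42 Å at the reactant end of the path and reaches C4-N7 at 1.87 Å at the transition state. The forecast of 1.85 Å for C4-N7 was 0.02 Å too short, which counts as a hit.

What of the forming bond? Its reference is C4-C2 at 1.46 Å at the product end of the path, and the saddle point has C4-C2 at 1.82 Å at the transition state. The forecast of 1.95 Å for C4-C2 was 0.13 Å too long, which counts as a hit.

The look of the saddle point comes next, and for it charges are IAO charges and bond orders are Wiberg bond orders in the IAO basis, at B3LYP-D3(BJ)/def2-SVP. The computed structure has C4-C2 with a bond order of 0.53 at the transition state and C4-N7 with a bond order of 0.44. How do those values stand against the two ends of the path? C4-C2 has covered 49% of the way to its product bond order, and C4-N7 has covered 57% of the way to its product bond order. On average the two forming and breaking bonds stand at 53% of their change in bond order, with a synchronicity of 0.92 at the transition state. Which motion carries the atoms across the saddle point? C4-C2 makes up 43% of the stretching of the two forming and breaking bonds in the imaginary mode, and C4-N7 makes up 57% of the stretching of the two forming and breaking bonds in the imaginary mode. The blind forecast that the transition state would be central holds: the saddle point is central.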